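Here is the step on our board: `[Pd+:2](<-[OH:4][B-:6]([c:1]1ccc(F)cc1)(O)O)([c:3]1cn(COc2cc(ccc2)C(=O)Nc2c(c3CCCc3s2)C#N)nc1)<-[P:5](C(C)C)(C(C)C)C(C)C>>[Pd:2]([c:3]1cn(nc1)COc1cc(C(Nc2sc3c(CCC3)c2C#N)=O)ccc1)(<-[OH:4][B:6](O)O)(<-[P:5](C(C)C)(C(C)C)C(C)C)[c:1]1ccc(cc1)F` We begin at the far end, at a thiophene that carries a nitrile and shares an edge with a cyclopentane ring. From that thiophene we pass through an amide nitrogen to a carbonyl group, then along a benzene ring to an ether oxygen, a methylene group and a pyrazole nitrogen, and the pyrazole carbon C3 sits on Pd2. OrbMol v2 (a neural network potential) produced coordinates and energies. The phosphine is triisopropylphosphine, bound through P5. The remaining partner on the metal is O4, a hydroxy oxygen that gives both electrons to Pd2 and is also bonded to B6. Boron holds two further hydroxy groups and C1, a ring carbon of a phenyl group with fluorine at the opposite end of its ring. C1 leaves B6 for Pd2. What happens here is an aryl transfer from boron to palladium (a transmetalation). Behind the arrow we find neutral palladium holding both rings, with boric acid still attached through O4.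

Where does C1 stand before the transfer begins? C1 already touches Pd2 at the start, though the drawing shows no bond between the two. How do the groups stand round the metal? At the saddle point C1 stands opposite P5, and O4 opposite C3. In the first minimum the angle C3-Pd2-O4 is 173°, at the saddle point 171°, in the second minimum 175°. In the first minimum the angle C3-Pd2-C1 is 105°, at the transition state 92°, in the second minimum 87°. How far has the aryl group travelled at the transition state? Pd2-C1 moves from 2.34 Å in the first minimum to 2.16 Å at the transition state and to 2.03 Å in the second minimum. C1-B6 moves from 1.65 Å in the first minimum to 2.00 Å in the transition state. What happens to the shape at boron? At the saddle point the total of the angles between the oxygens at B6 comes to 341°; it is 328° in the first minimum and 360° in the second minimum. And what do the two carbon and phosphorus anchors on the metal do? Pd2-C3 runs from 1.98 Å in the first minimum to 1.98 Å at the transition state and to 1.97 Å in the second minimum. In the first minimum Pd2-P5 is 2.25 Å, at the saddle point 2.30 Å, in the second minimum 2.38 Å. The potential approximates ωB97M-V in def2-TZVPD.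

Now we turn to the energies. Barriers start from the starting minimum, in gas-phase electronic energy. The transfer asks for a climb of 9.6 kcal/mol to the saddle point. The path was followed from one starting conformer. The second minimum sits 6.7 kcal/mol below the first, leaving a barrier of 16.3 kcal/mol for the way back. No further arrangement of the groups round palladium was computed.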